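`[H]\N=[C:8](N)/[C:5](C)=[N:4]\[CH:9]=[CH:1]\N`

C8-C1 forms and C8-C5 breaks in the reaction `[H]\N=[C:8](N)/[C:5](C)=[N:4]\[CH:9]=[CH:1]\N>>[H]/N=[C:8](/N)[CH:1](N)[CH:9]=[N+:4]=[C-:5]C`. Sorted by what happens to the bonds, this step stands with steps that start from one molecule, from a public data set, recomputed alike, in which likewise a carbon-carbon bond forms, a carbon-carbon bond breaks, a carbon-nitrogen single bond becomes a double bond and a carbon-carbon double bond becomes a single bond. Membership goes by the changing bonds and by which of them share an atom, not by what else the molecule bears; the largest member has 9 non-hydrogen atoms.

The reactant is an open chain without a ring. C8 carries an imino group and an amino group and is singly bonded to C5. C5 carries a methyl group and is double-bonded to N4. N4 is singly bonded to C9, which bears one hydrogen and is double-bonded to C1. C1, the end of the reacting chain, bears one hydrogen and an amino group. The step carries C8, with its two nitrogen groups, from C5 to C1, the atom three bonds along the chain from C5. C9-C1 drops to a single bond, and C9-N4 rises to a double bond. The product bears C8 on C1, which is now a saturated carbon with one hydrogen, its amino group, C8 and C9 as neighbours. N4 carries a formal positive charge between its two double bonds, and C5 carries a formal negative charge, with N4 and the methyl group as its two neighbours.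

Counted from the minimum at the reactant end of the path: electronic energies, gas phase, geometries from B3LYP-D3(BJ)/def2-SVP throughout. -1.5 kcal/mol: by so much this step's barrier moves from M06-2X/def2-TZVP, 60.6 kcal/mol, to ωB97M-V/def2-TZVP, 59.1 kcal/mol. For that change the class's median is +0.4 kcal/mol over 38 steps computed alike; eight of ten lie between -1.2 kcal/mol and +1.5 kcal/mol; this step lies under the lower end of that span. In the median the class hardly moves, by +0.4 kcal/mol: what matters is the allowance; take the barrier at M06-2X/def2-TZVP of a next step computed alike and add the median of its class; the barrier at ωB97M-V/def2-TZVP should lie within 1.6 kcal/mol of that: eight of ten or more of the counted steps lay inside. With nothing added this step's barriers at M06-2X/def2-TZVP and at ωB97M-V/def2-TZVP lie 1.5 kcal/mol apart; the class's median added gives a sum of 61.0 kcal/mol, 1.9 kcal/mol away: outside the allowance; for this one step adding the median widens the miss. This step is itself among the 38 steps counted.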